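`CS[c:3]1o[cH:1][cH:7][cH:5]1.C[N:9]=[O:2]>>CS[C@@:3]12O[C@@H:1]([CH:7]=[CH:5]1)[O:2][N:9]2C`

`CC[c:3]1o[cH:1][cH:7][cH:5]1.C[N:9]=[O:2]>>CC[C@:3]12O[C@H:1]([CH:7]=[CH:5]1)[O:2][N:9]2C`

Read from left to right, both reactions drawn here are of one class: each is a hetero-Diels-Alder reaction of a diene with a heterodienophile.

What stays the same in the methylthio member and the ethyl member is the reacting framework: a furan ring, five-membered with four carbons and one oxygen, meets nitrosomethane, which has a double bond between N9 and O2 and a methyl group on N9. The diene runs C3, C5, C7, C1; the heterodienophile is the N9-O2 unit. Two bonds form, C3-N9 and C1-O2, and no bond breaks. Within the furan ring, C3-C5 and C7-C1 each drop to a single bond and C5-C7 rises to a double bond; N9-O2 drops to a single bond. The one group that is changed stands on C3, an atom that gains a bond: a methylthio group, attached through sulfur, in the methylthio member, and an ethyl group, attached through carbon, in the ethyl member. C1, the other ring carbon beside the oxygen, carries hydrogen in both. Each product is a bicycle with C3 and C1 as bridgeheads. Three bridges join them: the ring oxygen alone, the two carbons C5 and C7, and the pair N9 and O2. The changed group remains on C3, which is now also bonded to the ring oxygen, N9 and C5.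

The zero of both barriers is the separated molecules; one set of geometries, from B3LYP-D3(BJ)/def2-SVP, serves both levels; the numbers compared are electronic energies in the gas phase; which barrier is the lower is said only for gaps over 1.0 kcal/mol.

The barriers at B3LYP-D3(BJ)/def2-SVP are 18.3 kcal/mol for the methylthio member and 16.6 kcal/mol for the ethyl member: the two lie 1.7 kcal/mol apart, and the ethyl member has the lower barrier.

At ωB97M-V/def2-TZVP one finds a barrier of 23.8 kcal/mol for the methylthio member and of 22.1 kcal/mol for the ethyl member; the gap is 1.7 kcal/mol, and the lower barrier is the ethyl member's.

From B3LYP-D3(BJ)/def2-SVP to ωB97M-V/def2-TZVP the methylthio member's barrier moves by +5.5 kcal/mol and the ethyl member's by +5.5 kcal/mol: taken as the ethyl member's barrier less the methylthio member's, the gap is -1.7 kcal/mol before the change and after, the same to the tenth.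

With 509 pairs of 516 reactions of this class counted, a gap moves by 0.5 kcal/mol in the median where a barrier moves by 5.1 kcal/mol (sizes alone), and by 0.9 kcal/mol or less in eight pairs of ten; among the 357 pairs with a called gap at B3LYP-D3(BJ)/def2-SVP the order is the same at ωB97M-V/def2-TZVP for 331, the other way round for 1 and too close to call for 25; this pair is among those counted.

Should a further pair of this class come up, the gap at ωB97M-V/def2-TZVP is estimated as the gap at B3LYP-D3(BJ)/def2-SVP, plus or minus 0.9 kcal/mol in eight cases of ten; a single barrier is another matter: its median move, 5.1 kcal/mol, is at least twice the gap's, 0.5 kcal/mol; how true either level is lies outside these numbers.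

Here the gap moves by 0.0 kcal/mol, which is within the allowance of 0.9 kcal/mol; the order of the two holds, with the ethyl member the lower at B3LYP-D3(BJ)/def2-SVP as at ωB97M-V/def2-TZVP.

How often such an estimate holds was counted on some computed cases of the class; for further cases it may hold less often.

Each member's transition state is the exo one; the endo paths are not compared here.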